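At the reactant end of the path no bond has started to change, and the whole step is drawn as `CN(C)C(=O)[C:7](/[CH:8]=[N:4]/C)=[N+:3]=[N-:5]>>CN(C)C(=O)[c:7]1[cH:8][n:4](C)[n:5][n:3]1`. As drawn, from left to right, this step is a ring closure of an alpha-diazoimine to a 1,2,3-triazole.

Start on the left. C7 carries the dimethylamide group and is joined to two further atoms: N3 of the diazo unit and C8 of the imine unit. N3 bears the formal positive charge, and N5, at the outer end of the diazo unit, bears the formal negative charge. C8 has one hydrogen and a double bond to N4, and N4 carries a methyl group. The atoms N5, N3, C7, C8 and N4 thus make up one open chain, with N5 and N4 at its two ends.

Now the right. The structure there holds a five-membered ring and has no formal charges. Its ring atoms are the same N5, N3, C7, C8 and N4, so the two ends of the chain have met. The dimethylamide group stays on C7 and the methyl group stays on N4.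

Comparing the two sides gives the list of changes. One bond forms, N4-N5, and it closes the ring. No bond breaks as drawn: atoms that are joined on the left stay joined on the right. C7-C8 gains double-bond character. N4-C8 drops to a single bond, and so does N3-C7.

By bond order is meant the Wiberg bond order in the IAO basis, by charge the IAO charge. What is open can be put as questions. Where on the path does the transition state lie? How high is it? How many stages does the path have? Where does the new bond reach the middle of its change? And how does the energy of the ring compare with that of the open chain?

Energies are given in electronic energy at B3LYP-D3(BJ)/def2-SVP in the gas phase, unless something else is named, and a barrier is counted from the minimum at the reactant end of the path.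

The pair of atoms to watch is N4 and N5, the two ends of the chain. At 25% of the stretch of the path in which the bonds change the electronic energy at B3LYP-D3(BJ)/def2-SVP in the gas phase is 5.7 kcal/mol above the minimum at the reactant end of the path, with N4-N5 at 2.37 Å (bond order 0.24).

So where is the transition state? The transition state comes at 31% of the stretch of the path in which the bonds change, and judged by how far the bond changes have come, the transition state is early.

How high does it stand? The calculation gives a 5.7 kcal/mol barrier in electronic energy above the minimum at the reactant end of the path at B3LYP-D3(BJ)/def2-SVP in the gas phase. Right beside it stands an 8.4 kcal/mol barrier in electronic energy above the minimum at the reactant end of the path at ωB97M-V/def2-TZVP//B3LYP-D3(BJ)/def2-SVP in the gas phase.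

Does the path pass through an intermediate on its way to the ring, or does it run in one piece? The path has a single stage.

That leaves the new bond itself. At what place does it reach the middle of its change? N4-N5 is half changed at 64% of the stretch of the path in which the bonds change.

One further look goes to the same pair of atoms, now at the far side of the transition state. At 96% of the stretch of the path in which the bonds change the electronic energy at B3LYP-D3(BJ)/def2-SVP in the gas phase is 14.9 kcal/mol below the minimum at the reactant end of the path, with N4-N5 at 1.46 Å (bond order 1.12). At 96% of that stretch the path is not yet at its end: the energy there lies 8.5 kcal/mol above the minimum at the product end of the path. The whole step has a reaction energy of -23.4 kcal/mol in electronic energy between the minima at the two ends of the path at B3LYP-D3(BJ)/def2-SVP in the gas phase.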